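`C#C/[C:5](C)=[C:8](/C)[O:3][NH2:6]`

Five atoms make up the ring in which the bonds change at the saddle point: H6, N6, O3, C8 and C5. In the reactant `C#C/[C:5](C)=[C:8](/C)[O:3][NH2:6]`, N6 carries H6 and is bonded to O3, O3 is bonded to C8, and C8 is joined to C5 by a double bond. C5 also carries a methyl group and the ethynyl group, while C8 carries a methyl group of its own. In the product `[H]/[N:6]=[O+:3]/[C-:8](C)[C@@H:5](C)C#C`, the former H6 stands on C5. So C5-H6 forms and N6-H6 breaks, both in the same step. As drawn, C8-C5 drops to a single bond and O3-N6 rises to a double bond. The product is written with a formal negative charge on C8 and a formal positive charge on O3, and N6 keeps one hydrogen. The whole change reads `C#C/[C:5](C)=[C:8](/C)[O:3][NH2:6]>>[H]/[N:6]=[O+:3]/[C-:8](C)[C@@H:5](C)C#C`.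

The saddle point and the minima on both sides of it were optimised at B3LYP-D3(BJ)/def2-SVP; every other level discussed below is a single-point evaluation on those structures. What remains open from the drawings is a matter of size. How high does the hydrogen transfer from N6 to C5 lie above the reactant, and how much does that figure move when the level is changed? On conventions, energies are given in electronic energy at B3LYP-D3(BJ)/def2-SVP in the gas phase, unless something else is named, and a barrier is counted from the minimum at the reactant end of the path.

For the hydrogen transfer the calculation gives a barrier in electronic energy above the minimum at the reactant end of the path at B3LYP-D3(BJ)/def2-SVP in the gas phase that comes to 45.6 kcal/mol. The product minimum is placed by a reaction energy of 32.7 kcal/mol in electronic energy between the minima at the two ends of the path at B3LYP-D3(BJ)/def2-SVP in the gas phase.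

What does the dispersion term contribute here? Dropping it, the calculation gives a barrier in electronic energy above the minimum at the reactant end of the path at B3LYP/def2-SVP//B3LYP-D3(BJ)/def2-SVP in the gas phase that comes to 45.7 kcal/mol. Stated as a shift, at B3LYP-D3(BJ)/def2-SVP, in electronic energy, the D3(BJ) dispersion term moves the barrier, counted from the minimum at the reactant end of the path, by 0.1 kcal/mol, which counts as about the same. For the product side the calculation then gives a reaction energy of 32.8 kcal/mol in electronic energy between the minima at the two ends of the path at B3LYP/def2-SVP//B3LYP-D3(BJ)/def2-SVP in the gas phase.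

The next level in the series yields a barrier in electronic energy above the minimum at the reactant end of the path at M06-2X/def2-TZVP//B3LYP-D3(BJ)/def2-SVP in the gas phase that comes to 50.2 kcal/mol. Against the level of the geometry, going from B3LYP-D3(BJ)/def2-SVP to M06-2X/def2-TZVP//B3LYP-D3(BJ)/def2-SVP, in electronic energy in the gas phase, raises the barrier, counted from the minimum at the reactant end of the path, by 4.6 kcal/mol. The calculation accompanies this with a reaction energy of 36.5 kcal/mol in electronic energy between the minima at the two ends of the path at M06-2X/def2-TZVP//B3LYP-D3(BJ)/def2-SVP in the gas phase.

For the remaining level the calculation gives a barrier in electronic energy above the minimum at the reactant end of the path at ωB97M-V/def2-TZVP//B3LYP-D3(BJ)/def2-SVP in the gas phase that comes to 48.2 kcal/mol, and for the product side a reaction energy of 35.6 kcal/mol in electronic energy between the minima at the two ends of the path at ωB97M-V/def2-TZVP//B3LYP-D3(BJ)/def2-SVP in the gas phase. As for the shift, going from B3LYP-D3(BJ)/def2-SVP to ωB97M-V/def2-TZVP//B3LYP-D3(BJ)/def2-SVP, in electronic energy in the gas phase, raises the barrier, counted from the minimum at the reactant end of the path, by 2.5 kcal/mol.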